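At the reactant end of the path every bond still stands as drawn on the left of this scheme: `C[C@@H:4]1[CH:1]=[C:3](c2ccccc2Cl)[CH2:8][N:7]=[N:5]1>>C/[CH:4]=[CH:1]\[C:3](c1ccccc1Cl)=[CH2:8].[N:7]#[N:5]`. The step drawn here, read from left to right, is a retro-Diels-Alder loss of dinitrogen from a 3,6-dihydropyridazine to a diene.

I read the starting material the way I read any ring on a bench notebook page, by walking round it. The reactant `C[C@@H:4]1[CH:1]=[C:3](c2ccccc2Cl)[CH2:8][N:7]=[N:5]1` is a six-membered ring of four carbons and two nitrogens, and the two nitrogens are neighbours. Start at C4. This carbon carries a methyl group and one hydrogen, it is a stereocentre as drawn, and it is bonded to N5 on one side and to C1 on the other. C1 carries one hydrogen and is joined by a double bond to C3. C3 has no hydrogen; it carries the aryl group, a phenyl ring with chlorine on the ring carbon next to the point of attachment. From C3 the ring goes on to C8, a methylene carbon with two hydrogens, then to N7, and N7 is double-bonded to N5, which closes the ring at C4.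

So the two carbons held to nitrogen differ in what they carry: C4 has the methyl group directly on it, C8 has just its hydrogens, and the aryl group stands on C3, the neighbour of C8.

Now the bookkeeping of the bonds. Two single bonds break, C4-N5 and C8-N7. C4-C1 rises to a double bond. C3-C8 rises to a double bond. C1-C3 drops to a single bond. The two nitrogens leave as dinitrogen `[N:7]#[N:5]`, with N7-N5 drawn as its triple bond.

What stays behind is the open-chain diene `[CH2:8]=[C:3](/[CH:1]=[CH:4]\C)c1ccccc1Cl`, with the carbons in the order C4, C1, C3, C8. The methyl group stands on C4 at one end of that chain, C8 keeps its two hydrogens as the methylene end, and the aryl group stands on C3, an inner carbon of the diene. The C4-C1 double bond is drawn with the methyl group and C3 on the same side.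

How far a bond has come means the share that it has made of its change in Wiberg bond order between the path's two ends; energies are electronic, at B3LYP-D3(BJ)/def2-SVP, in the gas phase, counted from the minimum at the reactant end of the path. 12.9 kcal/mol up to the saddle point, -31.5 kcal/mol from end to end of the path. At the saddle point C4-N5 measures 1.88 Å (bond order 0.54) and C8-N7 measures 1.83 Å (bond order 0.59). At the saddle point the two breaking bonds have come 41% of their way on the mean; its class, 274 steps computed alike, has a median of 38%, with eight of ten from 35% to 41%: this step lies at the upper edge of that span, within a point of its end. Halved at the median of their reaction energies, -31.5 kcal/mol, these steps show a median of 38% at the saddle points of the more downhill half and of 39% in the other half: within a point of each other: in this class the two halves do not part; this step is of the more downhill half. From class to class: of the 87 classes computed alike, the third whose median reaction energies are the most downhill (-107.9 kcal/mol to -31.5 kcal/mol) has its classes' saddle points at a median of 27%, the middle third 39%, the third at the uphill end (-9.5 kcal/mol to +39.7 kcal/mol) 51%; this step's class, at -31.5 kcal/mol, is of the first third; for related steps textbooks know this direction, the more downhill the earlier the saddle point, as the Hammond postulate. On a next step of this step's class allow for 3 points to either side of the class's median: eight of ten or more of its steps lie within that.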